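Six atoms make the ring to keep in view in `COC(=O)c1ccc([C@H:8]([CH:4]=[CH2:7])[S:1][C:3]#[N:2])cc1>>COC(=O)c1ccc(/[CH:8]=[CH:4]/[CH2:7][N:2]=[C:3]=[S:1])cc1`: S1, C3, N2, C7, C4, C8, and back to S1. The starting molecule is a secondary allyl thiocyanate: C8 carries one hydrogen, S1, a vinyl group made of C4 and C7, and a benzene ring. That benzene ring has a methyl ester group in the para position, and C8 is a stereocentre as drawn. S1 holds the cyano group, with C3 triple-bonded to N2, and C7 is the bare methylene end of the vinyl group. The nitrogen end of the cyano group bonds to that methylene end: N2-C7 forms, and S1-C8 breaks in the same step. Along the ring, C4-C7 drops to a single bond, C8-C4 rises to a double bond, N2-C3 drops to a double bond, and C3-S1 rises to a double bond. The product is an isothiocyanate: S1 is now a terminal sulfur on C3, C7 is a methylene carrying N2, and C8, no longer a stereocentre, bears the benzene ring on a double bond drawn trans.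

The numbers of 35 reactions of our own computing, each, as drawn, a [3,3]-sigmatropic rearrangement of an allylic cyanate or thiocyanate to an isocyanate or isothiocyanate, stand together on a card (a summary in numbers, counted over reactions of one class) of this reaction's class; these reactions all start from an allyl thiocyanate; the card takes, of each reaction, the path that forms the new stereogenic double bond in the (E) form. All energies here are electronic, at ωB97M-V/def2-TZVP//B3LYP-D3(BJ)/def2-SVP in the gas phase, and a barrier is measured from the minimum at the reactant end of the path. With 22.8 kcal/mol as their median, eight of ten of the card's barriers fall between 22.5 kcal/mol and 25.4 kcal/mol. Estimating each member by the median of all the others gives a mean absolute error of 1.0 kcal/mol, and 74% of the members come out within two kcal/mol. Estimated from the other members alone, this reaction's barrier is 22.8 kcal/mol. Calculated, this reaction's barrier is 22.8 kcal/mol. Held against the range that eight in ten of the card's barriers fill, this barrier lies inside it. Estimate and calculation agree to the tenth, where the card's mean error is 1.0 kcal/mol. At the saddle point, for N2-C7 eight of ten of the card's reactions have 2.16 Å to 2.25 Å, the card estimates 2.24 Å, and the calculation gives 2.25 Å; for S1-C8 eight of ten of the card's reactions have 2.60 Å to 2.69 Å, the card estimates 2.65 Å, and the calculation gives 2.67 Å.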